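Which bonds have to be made and broken in `C[C:9](=[CH2:3])[CH2:1][O:7][S@:5](=O)c1ccc(F)cc1>>C[C:9]([CH2:3][S:5](=O)(c1ccc(F)cc1)=[O:7])=[CH2:1]`?

The bond to make is C3-S5, and the bond to break is C1-O7. As drawn, from left to right, this step is a [2,3] rearrangement of an allyl sulfinate to an allyl sulfone. Take the reactant atom by atom. C1 is a methylene carbon that carries O7 and is joined by a single bond to C9. C9 bears a methyl group and is double-bonded to C3, a methylene end. O7 is singly bonded to both C1 and S5. S5 is a stereocentre as drawn: besides O7, it bears a doubly bonded oxygen and a phenyl ring with fluorine para to the sulfur. At the saddle point, C3, C9, C1, O7 and S5 form a ring of five atoms. In the product, C3-S5 is the new bond and O7 is lost from C1. C3-C9 drops to a single bond, and C9-C1 rises to a double bond, with C1 as the new methylene end. O7-S5 rises to a double bond, and S5 now bears two doubly bonded oxygens, the ring and C3.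

In this class one molecule passes through the saddle point; its barriers here are measured from the reactant at its lowest located minimum, at B3LYP-D3(BJ)/def2-SVP, gas phase, on that level's own geometries and harmonic frequencies. Zero-point energy is what a molecule's vibrations keep at absolute zero; a barrier takes in its change from starting point to saddle point. This step's barrier is 36.6 kcal/mol in electronic energy and 35.3 kcal/mol with zero-point energy: a correction of -1.3 kcal/mol. Counted over 98 of the class's steps, the correction has a median of -1.2 kcal/mol; the middle four fifths reach from -1.5 kcal/mol to -0.9 kcal/mol; the step told here lies inside that range. For a further step of the class: its electronic barrier less 1.2 kcal/mol, margin 0.3 kcal/mol: enough in at least four of five counted steps. Here: 35.4 kcal/mol with the median correction, 35.3 kcal/mol by the calculation: 0.1 kcal/mol apart, inside the margin.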